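`CO[C:8](C)=[C:3]=O.FC(F)[CH:9]=[O:7]>>CO[C@@:8]1(C)[C:3](=O)[O:7][C@H:9]1C(F)F`

`C[C:8](F)=[C:3]=O.FC(F)[CH:9]=[O:7]>>C[C@:8]1(F)[C:3](=O)[O:7][C@H:9]1C(F)F`

Taken from left to right as drawn, each of the two reactions is a [2+2] cycloaddition of a ketene with a carbonyl compound to a beta-lactone.

One group separates the two reactions: the methoxy member has a methoxy group where the fluoro member has a fluorine atom. On the left-hand side of each reaction stands a ketene. Its carbon C8 carries a methyl group and the varied group and is double-bonded to C3, which also holds a doubly bonded oxygen. Beside the ketene stands the same aldehyde in both members, with a difluoromethyl group on C9 and O7 as its carbonyl oxygen. On the right-hand side of each reaction stands one molecule, a four-membered ring lactone. Its ring runs C8, C3, O7, C9 and back to C8. In both members, C8-C9 forms and C3-O7 forms. C8-C3 drops to a single bond, and C9-O7 drops to a single bond. The varied group sits directly on C8 on both sides: on a ketene carbon on the left-hand side, on a ring carbon on the right-hand side. C8 is thus one of the atoms whose bonds change, as an end of both C8-C9 and C8-C3.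

Either member's reaction energy is a difference between the separate, relaxed molecules of the two sides: right-hand side less left-hand side; gas phase and electronic energy are common to the four reaction energies; the four numbers rest on the structures optimised at B3LYP-D3(BJ)/def2-SVP; lower means further towards the negative; at 1.0 kcal/mol or less apart, two reaction energies are too close to call.

At B3LYP-D3(BJ)/def2-SVP the reaction energy of the methoxy member is -47.4 kcal/mol and that of the fluoro member -49.7 kcal/mol; the difference comes to 2.3 kcal/mol, and the lower value belongs to the fluoro member.

At B3LYP-D3(BJ)/def2-TZVP, -39.8 kcal/mol is computed as the reaction energy of the methoxy member, -42.3 kcal/mol as that of the fluoro member: a difference of 2.5 kcal/mol, and the fluoro member lies lower.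

The fluoro member's reaction energy less the methoxy member's equals the energy of an exchange on paper, in which the fluoro member's reaction runs forwards and the methoxy member's backwards.

The shifts from B3LYP-D3(BJ)/def2-SVP to B3LYP-D3(BJ)/def2-TZVP are +7.6 kcal/mol (the methoxy member) and +7.4 kcal/mol (the fluoro member); the difference reads -2.3 kcal/mol at B3LYP-D3(BJ)/def2-SVP and -2.5 kcal/mol at B3LYP-D3(BJ)/def2-TZVP and so changes by 0.2 kcal/mol.

Within the class (461 counted pairs from 357 reactions), 0.4 kcal/mol is the median size of a difference's change, 6.2 kcal/mol that of a reaction energy's shift; in eight pairs out of ten the change is 1.1 kcal/mol or less; a lower member can be named at B3LYP-D3(BJ)/def2-SVP in 393 pairs: at B3LYP-D3(BJ)/def2-TZVP the same member is lower in 382, the other in none, and the call is too close in 11; the pairs counted for the class include this pair.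

If a further pair from the class is to be judged, no correction is applied: the difference at B3LYP-D3(BJ)/def2-SVP is taken over at B3LYP-D3(BJ)/def2-TZVP, and eight times out of ten that misses by 1.1 kcal/mol or less; the lower member stays the lower in 382 of 393 pairs that can be ranked; for a single reaction energy the median shift is 6.2 kcal/mol: at least twice a difference's 0.4 kcal/mol; agreement between the two settings is counted; the accuracy of either level is a separate matter.

This pair's own difference changes by 0.2 kcal/mol between the two settings, within the rule's 1.1 kcal/mol; at B3LYP-D3(BJ)/def2-SVP as at B3LYP-D3(BJ)/def2-TZVP, the lower reaction energy belongs to the fluoro member.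

How often such an estimate holds was counted on some computed cases of the class; for further cases it may hold less often.

The reaction energies are better taken from ωB97M-V/def2-TZVP, which on the same geometries gives -47.9 kcal/mol for the methoxy member and -50.1 kcal/mol for the fluoro member.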